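What actually happens when this carbon-oxygen-oxygen chain closes into a ring, and how high is the climb?

Let's start at the reactant end of the path, with the molecule as drawn and its reacting atoms labelled: `N#CC[C:6](CC#N)=[O+:3][O-:8]`. Take it slowly, reading from the central carbon outward. That carbon is C6. It carries two arms, each a methylene group ending in a cyano group. C6 is drawn with a double bond to O3. O3 carries a formal positive charge and is joined by a single bond to O8, and O8 carries a formal negative charge. So the chain runs C6, O3, O8, and its two ends, C6 and O8, share no bond in this drawing.

Now set the two sides next to each other: `N#CC[C:6](CC#N)=[O+:3][O-:8]>>N#CC[C:6]1(CC#N)[O:3][O:8]1`. As drawn, from left to right, this step is a closure of a carbonyl oxide to a dioxirane.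

On the right-hand side the formal charges are gone, and the drawing shows a three-membered ring. Read the bonds across the arrow. C6-O8 forms. C6-O3 drops to a single bond. O3 and O8 stay joined, and the two arms are drawn alike on both sides. Anyone can take all of that from the drawing. The rest has to come from the calculation.

The level is B3LYP-D3(BJ)/def2-SVP in the gas phase and the energies are given in electronic energy, unless something else is named; a barrier is counted from the minimum at the reactant end of the path. Charges are IAO charges and bond orders are Wiberg bond orders in the IAO basis.

Let us walk along the path now and keep our eyes on the new contact between C6 and O8. 1% into the stretch of the path in which the bonds change, the electronic energy at B3LYP-D3(BJ)/def2-SVP in the gas phase stands at 24.8 kcal/mol above the minimum at the reactant end of the path; C6-O8 is 2.03 Å long (bond order 0.36).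

How high is the barrier on this path? The calculation finds a barrier in electronic energy above the minimum at the reactant end of the path at B3LYP-D3(BJ)/def2-SVP in the gas phase that comes to 24.8 kcal/mol. Beside it stands a barrier in electronic energy above the minimum at the reactant end of the path at ωB97M-V/def2-TZVP//B3LYP-D3(BJ)/def2-SVP in the gas phase that comes to 21.8 kcal/mol.

Where does the transition state lie? The transition state lies at 3% of the stretch of the path in which the bonds change.

How far have the bond changes come there? Judged by how far the bond changes have come, the transition state is early. The path runs in one stage.

Where on the path is C6-O8 half changed? C6-O8 is half changed at 40% of the stretch of the path in which the bonds change.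

Stay with C6-O8 for one more stop. 50% into the stretch of the path in which the bonds change, the electronic energy at B3LYP-D3(BJ)/def2-SVP in the gas phase stands at 13.8 kcal/mol above the minimum at the reactant end of the path; C6-O8 is 1.75 Å long (bond order 0.70). At 50% of that stretch the path is not yet at its end: the energy there lies 36.5 kcal/mol above the minimum at the product end of the path. The calculation gives a reaction energy of -22.7 kcal/mol in electronic energy between the minima at the two ends of the path at B3LYP-D3(BJ)/def2-SVP in the gas phase.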